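The bonds that have to be made and broken stand in the labelled reaction `C[C:6]([CH3:10])=[C:3](C)[N-:9][N+:4]#[C:1]c1ccc(Cl)cc1>>C[C:6](=[CH2:10])/[C:3](C)=[N:9]\[N:4]=[CH:1]\c1ccc(Cl)cc1`. As drawn, from left to right, this step is a [1,6] shift of hydrogen from a methyl group, cis to the dipole on the far carbon of the vinyl group, to the nitrile carbon of an N-vinyl nitrile imine, giving an azine. This shift is one of two rival steps of this nitrile imine, and this calculation does not show it to beat the other, ring closure to a 4H-pyrazole. H10-C1 forms and H10-C10 breaks, and H10 passes from C10 to C1 within one molecule. The two carbons lie at the ends of a chain of six heavy atoms: C10, C6, C3, N9, N4 and C1. In the reactant, C10 is a methyl carbon on C6. C6 carries a second methyl group and is double-bonded to C3, which carries a methyl group of its own and is singly bonded to N9. N9 bears a formal negative charge and is bonded to N4, which bears a formal positive charge and is triple-bonded to C1. C1 carries a phenyl ring with chlorine at the para position and has no hydrogen in the reactant. In the product, C10 is a methylene end: C10-C6 rises to a double bond, and C6-C3 drops to a single bond. C3-N9 rises to a double bond, which places an imine-type carbon-nitrogen link at N9. N4-C1 is drawn triple in the reactant and double in the product, where C1 bears the former H10 beside its aryl ring. The drawn product is neutral, with no formal charge on N9 or N4. No structure was relaxed in a solvent model: each such model acts on the gas-phase geometries as they are; the barriers told here are electronic energies, all at B3LYP-D3(BJ)/def2-SVP; the zero of every barrier is the reactant at its lowest located minimum. This step's barrier stands at 22.6 kcal/mol in the gas phase and at 22.3 kcal/mol in a conductor-like polarizable continuum model of acetonitrile: a change of -0.3 kcal/mol. Among the steps counted for the class, 99 in all, this change of medium moves the barrier by -0.7 kcal/mol in the median; -1.1 kcal/mol to -0.3 kcal/mol covers eight of ten steps; this step is one of the counted; it lies at the upper edge of that span. Should a further step of the class come up, its barrier in the gas phase less 0.7 kcal/mol stands for the one in the conductor-like model of acetonitrile; the margin on that is 0.4 kcal/mol, the span's greatest distance from the median; such a margin leaves the continuum model's own error aside; at 0.4 kcal/mol the margin is over half of the median's 0.7 kcal/mol: the rule says which way the barrier shifts rather than how far. This step's barrier by the rule is 22.6 kcal/mol less 0.7 kcal/mol, which is 21.9 kcal/mol; the calculation in the conductor-like model of acetonitrile gives 22.3 kcal/mol; the gap, 0.4 kcal/mol, lies inside the margin; had nothing been taken off, only 0.3 kcal/mol would lie between the two: this step is served better without the rule.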